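`C[C@@H:1]([O:2][CH:9]=[CH2:8])[C:7]#[C:6]c1ccccc1`

C8-C6 is the new bond that has to form and O2-C1 is the bond that has to break, in `C[C@@H:1]([O:2][CH:9]=[CH2:8])[C:7]#[C:6]c1ccccc1>>C[CH:1]=[C:7]=[C:6](c1ccccc1)[CH2:8][CH:9]=[O:2]`. The drawing asks for four further changes. C9-O2 rises to a double bond and C8-C9 drops to a single bond. C1-C7 rises to a double bond, and the triple bond C7-C6 drops to a double bond. At the saddle point the reacting atoms form a ring of six atoms. The saddle point and the minima on both sides were optimised at B3LYP-D3(BJ)/def2-SVP, and every other level here is a single point on those geometries.

What has to be known, then? How high is the barrier, what separates the two sides in energy, and how much does each number differ from one level to another? Barriers are counted from the reactant at its lowest located minimum; unless something else is named they are given in electronic energy, in the gas phase, at B3LYP-D3(BJ)/def2-SVP. The geometry's own level has to speak first. The calculation puts the step at a barrier of 27.9 kcal/mol in electronic energy above the reactant at its lowest located minimum at B3LYP-D3(BJ)/def2-SVP in the gas phase. For the two sides it gives a reaction energy of -19.9 kcal/mol in electronic energy between the separate, relaxed molecules of the two sides at B3LYP-D3(BJ)/def2-SVP in the gas phase.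

Can a careful reader take that barrier as it stands, or does it depend on the level? The geometries stay as they are. This single point yields a barrier of 34.3 kcal/mol in electronic energy above the reactant at its lowest located minimum at M06-2X/6-311+G(d,p)//B3LYP-D3(BJ)/def2-SVP in the gas phase. For the two sides it yields a reaction energy of -16.6 kcal/mol in electronic energy between the separate, relaxed molecules of the two sides at M06-2X/6-311+G(d,p)//B3LYP-D3(BJ)/def2-SVP in the gas phase. Going from B3LYP-D3(BJ)/def2-SVP to M06-2X/6-311+G(d,p)//B3LYP-D3(BJ)/def2-SVP, in electronic energy in the gas phase, raises the barrier, counted from the reactant at its lowest located minimum, by 6.4 kcal/mol.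

What happens when the basis set is kept and the functional is exchanged? The next single point has a barrier of 32.9 kcal/mol in electronic energy above the reactant at its lowest located minimum at ωB97X-D/6-311+G(d,p)//B3LYP-D3(BJ)/def2-SVP in the gas phase, beside a reaction energy of -20.4 kcal/mol in electronic energy between the separate, relaxed molecules of the two sides at ωB97X-D/6-311+G(d,p)//B3LYP-D3(BJ)/def2-SVP in the gas phase. Going from B3LYP-D3(BJ)/def2-SVP to ωB97X-D/6-311+G(d,p)//B3LYP-D3(BJ)/def2-SVP, in electronic energy in the gas phase, raises the barrier, counted from the reactant at its lowest located minimum, by 5.0 kcal/mol.

One test remains: that same functional, now with the basis set of the geometry's own level. Here the calculation arrives at a barrier of 35.0 kcal/mol in electronic energy above the reactant at its lowest located minimum at ωB97X-D/def2-SVP//B3LYP-D3(BJ)/def2-SVP in the gas phase. The two sides stand at a reaction energy of -20.4 kcal/mol in electronic energy between the separate, relaxed molecules of the two sides at ωB97X-D/def2-SVP//B3LYP-D3(BJ)/def2-SVP in the gas phase. Going from B3LYP-D3(BJ)/def2-SVP to ωB97X-D/def2-SVP//B3LYP-D3(BJ)/def2-SVP, in electronic energy in the gas phase, raises the barrier, counted from the reactant at its lowest located minimum, by 7.1 kcal/mol.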